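Faced with `N#Cc1cccc([C:7]#[N+:6][O-:3])c1.C[C:4]#[C:8]Br>>C[c:4]1[o:3][n:6][c:7](-c2cccc(C#N)c2)[c:8]1Br`, the forecaster thought first of the product, and it expected the new isoxazole ring to make the step strongly exothermic. As drawn, from left to right, this step is a 1,3-dipolar cycloaddition of a nitrile oxide to an alkyne. Partner A is `N#Cc1cccc([C:7]#[N+:6][O-:3])c1`, which bears O3, N6 and C7, and partner B is `C[C:4]#[C:8]Br`, which bears C4 and C8. As drawn, C7 of partner A bonds to C8 of partner B, the carbon that carries the bromine, and O3 bonds to C4, the carbon that carries the methyl group. Two bonds form, C7-C8 and O3-C4, and the product has a five-membered ring made up of O3, N6, C7, C8 and C4. The aryl ring on C7 bears a cyano group in the meta position.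

The forecaster reasoned that so exothermic a reaction should reach its transition state while the fragments are still far apart. It expected both forming bonds to be long at that point, and it concluded that the transition state would be early. The two new bonds were expected to differ in length. The forecaster mistook C7 for the more nucleophilic end of the dipole, which in a nitrile oxide is the oxygen. It argued that C8 could accept developing negative character through its polarizable bromine. This pairing was expected to run ahead, and C7-C8 should be the shorter of the two distances. On that mistaken view of the dipole, the forecaster judged oxygen to be the poorer orbital partner, and it took the methyl group on C4 to be mildly electron-donating. O3-C4 should therefore trail in distance.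

For the barrier, the forecaster reasoned that the cyano group would pull density out of the dipole and lower its unoccupied orbital, which should speed up the main interaction with the alkyne. It thought the bromine would likewise lower the orbitals of partner B and help. It assumed the methyl group would raise them slightly. An alkyne substituted at both ends was also expected to react somewhat more slowly than a terminal one. The forecaster concluded that these effects would largely offset one another.

In the calculation, the path has a single stage. The optimised saddle point has a C7-C8 distance of 2.28 Å at the transition state. The forecast of 2.22 Å for C7-C8 proved 0.06 Å too short, which counts as a hit. At the oxygen end, the same structure has an O3-C4 distance of 2.32 Å, and the forecast of 2.45 Å for O3-C4 proved 0.13 Å too long, which counts as a hit. The finished ring has a C7-C8 distance of 1.44 Å at the product end of the path and an O3-C4 distance of 1.34 Å.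

How far have the bonds come at the saddle point? By bond order is meant the Wiberg bond order in the IAO basis, by charge the IAO charge, at B3LYP-D3(BJ)/def2-SVP. The new bonds appear as C7-C8 with a bond order of 0.24 at the transition state and O3-C4 with a bond order of 0.19. Within the partners, the same structure has N6-O3 with a bond order of 1.42, C7-N6 with a bond order of 2.10 and C8-C4 with a bond order of 2.51. C7-C8 has made 20% of its change in bond order, and O3-C4 has made 17% of its change in bond order. The two forming bonds have made 18% of their change in bond order on average. The blind forecast that the transition state would be early holds: the saddle point is early.

Next come the electrons. The saddle point carries a net charge of 0.01 e on partner A at the transition state and a net charge of -0.01 e on partner B at the transition state. For the separated partners, the gap from the HOMO of partner A to the LUMO of partner B at B3LYP-D3(BJ)/def2-SVP, 7.3 eV, is larger than the gap from the HOMO of partner B to the LUMO of partner A at B3LYP-D3(BJ)/def2-SVP, 4.6 eV.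

The energies remain. Energies are given in enthalpy at ωB97M-V/def2-TZVP//B3LYP-D3(BJ)/def2-SVP in the gas phase and a barrier is counted from the separated molecules, unless something else is named. Bringing each partner to its shape at the saddle point has a price. The electronic distortion energy of partner B at B3LYP-D3(BJ)/def2-SVP in the gas phase, 9.6 kcal/mol, is smaller than that of partner A, 16.5 kcal/mol. Once distorted, the partners meet with an electronic interaction energy of -14.9 kcal/mol between the two distorted partners at the transition state at B3LYP-D3(BJ)/def2-SVP in the gas phase. Over the whole step, the calculation gives a -86.1 kcal/mol reaction energy at ωB97M-V/def2-TZVP//B3LYP-D3(BJ)/def2-SVP in the gas phase, in enthalpy, between the separate, relaxed molecules of the two sides. One figure for the climb is a barrier of 11.3 kcal/mol at B3LYP-D3(BJ)/def2-SVP in the gas phase, in electronic energy, above the separated molecules. The climb in the home convention comes out as a barrier of 15.3 kcal/mol at ωB97M-V/def2-TZVP//B3LYP-D3(BJ)/def2-SVP in the gas phase, in enthalpy, above the separated molecules. The blind forecast of 15.0 kcal/mol for the barrier in enthalpy above the separated molecules at ωB97M-V/def2-TZVP//B3LYP-D3(BJ)/def2-SVP in the gas phase proved 0.3 kcal/mol too low, which counts as a hit.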